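`C[C:8](=[O:2])[O:3][C@H:5](C(F)(F)F)[CH3:4]`

How high is the barrier of the step below, and what does the word barrier stand for when one saddle point can be quoted in several kinds of energy? In the ester, C5 carries the ester oxygen O3, a trifluoromethyl group and the methyl carbon C4, while C8 is the carbonyl carbon, bonded to O2, O3 and a second methyl group. The step as drawn is `C[C:8](=[O:2])[O:3][C@H:5](C(F)(F)F)[CH3:4]>>C[C:8]([OH:2])=[O:3].FC(F)(F)[CH:5]=[CH2:4]`. The H4-O2 bond forms, the H4-C4 bond breaks and C5-O3 breaks. C4-C5 rises to a double bond, O3-C8 rises to a double bond and C8-O2 drops to a single bond. At the transition state the reacting atoms form a ring of six atoms.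

The step drawn here, read from left to right, is an ester pyrolysis (syn elimination of an acid from a carboxylic or carbonic ester).

From the structures one would expect a partial positive charge to develop on C5 in the transition state. The forecaster reasoned that the trifluoromethyl group on C5 would withdraw electrons from that centre and raise the barrier above that of an ordinary secondary acetate. The forecaster mistakenly judged the bond changes to be roughly thermoneutral for a typical acetate, whose pyrolysis is in fact clearly endothermic. It reasoned that an electron-poor alkene and a strong ester bond would leave this reaction uphill.

The level is ωB97M-V/def2-TZVP//B3LYP-D3(BJ)/def2-SVP in the gas phase and the energies are given in electronic energy, unless something else is named; a barrier is counted from the reactant at its lowest located minimum. The calculation finds a barrier in electronic energy above the reactant at its lowest located minimum at ωB97M-V/def2-TZVP//B3LYP-D3(BJ)/def2-SVP in the gas phase that comes to 54.8 kcal/mol. As for the height of the saddle point, the blind forecast of 50.0 kcal/mol for the barrier in electronic energy above the reactant at its lowest located minimum at ωB97M-V/def2-TZVP//B3LYP-D3(BJ)/def2-SVP in the gas phase was 4.8 kcal/mol too low.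

Now the same saddle point can be taken through the other kinds of energy. Zero-point energy is the next term, and with it the step has a barrier in electronic energy with zero-point energy above the reactant at its lowest located minimum at ωB97M-V/def2-TZVP//B3LYP-D3(BJ)/def2-SVP in the gas phase that comes to 50.4 kcal/mol. For the enthalpy, the computed value is a barrier in enthalpy above the reactant at its lowest located minimum at ωB97M-V/def2-TZVP//B3LYP-D3(BJ)/def2-SVP in the gas phase that comes to 50.2 kcal/mol. Free energy comes next, with a barrier in free energy (harmonic, 1 atm) above the reactant at its lowest located minimum at ωB97M-V/def2-TZVP//B3LYP-D3(BJ)/def2-SVP in the gas phase that comes to 50.6 kcal/mol.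

The treatment of low modes after Grimme gives each vibration an entropy between that of a harmonic oscillator and that of a free rotor, closer to the rotor the softer the vibration, while zero-point energy and enthalpy stay harmonic. Treated this way, the step has a barrier in free energy (low modes after Grimme, 1 atm) above the reactant at its lowest located minimum at ωB97M-V/def2-TZVP//B3LYP-D3(BJ)/def2-SVP in the gas phase that comes to 50.6 kcal/mol. The change of standard state then gives a barrier in free energy (low modes after Grimme, 1 M) above the reactant at its lowest located minimum at ωB97M-V/def2-TZVP//B3LYP-D3(BJ)/def2-SVP in the gas phase that comes to 50.6 kcal/mol.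

What remains is where the step leads. The path ends at a reaction energy of 12.5 kcal/mol in electronic energy between the minima at the two ends of the path at ωB97M-V/def2-TZVP//B3LYP-D3(BJ)/def2-SVP in the gas phase. The geometry method gives a reaction energy of 13.9 kcal/mol in electronic energy between the minima at the two ends of the path at B3LYP-D3(BJ)/def2-SVP in the gas phase. The separated products lie at a reaction energy of 19.8 kcal/mol in electronic energy between the separate, relaxed molecules of the two sides at ωB97M-V/def2-TZVP//B3LYP-D3(BJ)/def2-SVP in the gas phase. The blind forecast of 8.0 kcal/mol for the reaction energy in electronic energy between the separate, relaxed molecules of the two sides at ωB97M-V/def2-TZVP//B3LYP-D3(BJ)/def2-SVP in the gas phase was 11.8 kcal/mol too low.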